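`COC(=O)[C@@:9]12[C@](C)(OC)C[C@@H:3]([CH:8]=[CH:1]1)[O:6][C:7]2=O`

Straight from the drawing, C9 carries a methyl ester group and has a quaternary ring carbon next to it that bears a methyl and a methoxy group: `COC(=O)[C@@:9]12[C@](C)(OC)C[C@@H:3]([CH:8]=[CH:1]1)[O:6][C:7]2=O>>COC(=O)[C:9]1=[CH:1][CH:8]=[CH:3]C[C@@]1(C)OC.O=[C:7]=[O:6]`. The step drawn here, read from left to right, is a retro-Diels-Alder loss of carbon dioxide from the bicyclic adduct of a 2-pyrone and an alkene. Note to self, get the cage straight: the bridgeheads of the reactant are C9 and C3. C3 carries one hydrogen, and a methylene carbon links it to the quaternary carbon. Three bridges of two atoms each join the bridgeheads. One is the double bond between C1 and C8, with a hydrogen on each carbon. One is the lactone, with the carbonyl carbon C7 bonded to C9 and the ring oxygen O6 bonded to C3. The third is the quaternary carbon plus the methylene carbon. Now the changes: C9-C7 breaks and C3-O6 breaks, which cuts the lactone bridge out at both ends. C7 and O6 leave with the carbonyl oxygen as carbon dioxide, and O6-C7 rises to a double bond. The six-membered carbocycle that remains becomes a cyclohexadiene: C9-C1 rises to a double bond, with C9 bearing the ester group, C8-C3 rises to a double bond, with C3 bearing its hydrogen, and C1-C8 drops to a single bond. Both bridgehead stereocentres are gone in the product. Electronic energies in the gas phase, barriers from the reactant at its lowest located minimum; both levels on geometries from B3LYP-D3(BJ)/def2-SVP. Between M06-2X/def2-TZVP and ωB97M-V/def2-TZVP this step's barrier moves by -0.4 kcal/mol: from 36.3 kcal/mol to 35.9 kcal/mol. That move has a median of -0.5 kcal/mol in its class (244 steps computed alike) and runs from -0.7 kcal/mol to -0.2 kcal/mol in eight of ten: this step lies inside that span. For a next step of this class computed alike, add the class's median to its barrier at M06-2X/def2-TZVP and allow 0.3 kcal/mol either way for the barrier at ωB97M-V/def2-TZVP: the sum lay that near in eight of ten or more of the steps counted. With nothing added this step's barriers at M06-2X/def2-TZVP and at ωB97M-V/def2-TZVP lie 0.4 kcal/mol apart; the class's median added gives a sum of 35.8 kcal/mol, 0.1 kcal/mol away: within the allowance. The 244 steps counted include this step.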